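`O=[C:8]1[CH2:4][CH2:6][O:5]1`

What becomes of the bonds C4-C8 and C6-O5 in `O=[C:8]1[CH2:4][CH2:6][O:5]1>>O=[C:8]=[O:5].[CH2:4]=[CH2:6]`?

The step drawn here, read from left to right, is a loss of carbon dioxide from a beta-lactone ([2+2] cycloreversion to an alkene).

The reactant `O=[C:8]1[CH2:4][CH2:6][O:5]1` is a four-membered ring of C8, C4, C6 and O5. C8 is the carbonyl carbon, joined by a double bond to an unlabelled oxygen outside the ring, and O5 is the ring oxygen. C4 and C6 are methylene carbons, each carrying two hydrogens and no other substituent. Two bonds break: C4-C8 and C6-O5, which stand opposite each other in the ring. C4-C6 rises to a double bond, and this gives ethene, `C=C`. O5-C8 also rises to a double bond, and C8 then holds two doubly bonded oxygens in carbon dioxide, `O=C=O`.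

Nothing was optimised in a solvent model: the gas-phase geometries are kept, and the energy in such a model is computed on them as they are; the barriers told here are electronic energies, all at B3LYP-D3(BJ)/def2-SVP; as its zero a barrier has the reactant at its lowest located minimum. From the gas phase to a conductor-like polarizable continuum model of acetonitrile this step's barrier goes from 41.0 kcal/mol to 39.9 kcal/mol; the shift with the change of medium is -1.1 kcal/mol. Among the steps counted for the class, 172 in all, the shift of the barrier has -4.1 kcal/mol as its median and -6.8 kcal/mol to -0.6 kcal/mol as the span of eight in ten; this step belongs to those counted and lies within that span. With a further step of the class in view, the class's rule gives that step's barrier in the conductor-like model of acetonitrile as the one in the gas phase less 4.1 kcal/mol, plus or minus 3.5 kcal/mol, the farthest that the span runs from its median; what the margin covers is the shift's spread among the counted steps, not a model's error; more than half of the median shift is margin here (3.5 kcal/mol of 4.1 kcal/mol): the direction carries to a further step, the size much less so. With this step's own numbers the rule reads 41.0 kcal/mol less 4.1 kcal/mol, or 36.9 kcal/mol; the calculation in the conductor-like model of acetonitrile gives 39.9 kcal/mol, a distance of 3.0 kcal/mol, inside the margin; the barrier in the gas phase, left as it is, lies 1.1 kcal/mol from the value computed in the conductor-like model of acetonitrile: nearer than the rule's estimate.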